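`C[Si:9](C)(C)[C:8](c1c(F)c(F)c(F)c(F)c1F)=[O:6]>>C[Si:9](C)(C)[O:6][C:8]c1c(F)c(F)c(F)c(F)c1F`

`C[Si:9](C)(C)[C:8](c1cccc(C#N)c1)=[O:6]>>C[Si:9](C)(C)[O:6][C:8]c1cccc(C#N)c1`

The pair shown is made of two reactions of a single class: each time, from left to right as drawn, a 1,2-shift of silicon from carbon to oxygen in an acylsilane.

In both reactions the silicon atom Si9 carries three methyl groups on each side, and each side holds a single molecule. The left-hand side of the pentafluorophenyl member is the acylsilane with a pentafluorophenyl ring on C8; the left-hand side of the 3-cyanophenyl member is the acylsilane with a 3-cyanophenyl ring on C8. In each of these, C8 is bonded to Si9, to the ring and, through a double bond, to O6. The right-hand side of each reaction is an isomer of its left-hand side, with the silicon on oxygen. Its new bond is Si9-O6, which forms. Si9-C8 breaks, and C8-O6 drops to a single bond. On the right-hand side, C8 is bonded to two atoms, O6 and a ring carbon, and O6 links C8 to Si9. The one group changed from member to member is this ring, and on both sides it stands directly on C8, an atom whose bonds change. In the pentafluorophenyl member, each of the five remaining ring carbons bears a fluorine. In the 3-cyanophenyl member, the cyano group stands on a ring carbon separated by one ring atom from the carbon attached to C8, and the other four ring positions bear hydrogen.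

The four reaction energies are computed at B3LYP-D3(BJ)/def2-SVP for the gas phase; the four numbers rest on the structures optimised at B3LYP-D3(BJ)/def2-SVP, on which the harmonic frequencies are computed at the same level; a reaction energy is, for both members, the difference between the reactant and the product, each at its lowest located minimum, left-hand side subtracted from right-hand side; lower means further towards the negative; at 1.0 kcal/mol or less apart, two reaction energies are too close to call; free energy is meant at 298.15 K, with each molecule as an ideal gas at 1 atm.

The pentafluorophenyl member's reaction energy in electronic energy amounts to 28.3 kcal/mol, the 3-cyanophenyl member's to 28.0 kcal/mol: too close to call, the difference being 0.3 kcal/mol.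

In free energy the pentafluorophenyl member shows a reaction energy of 25.3 kcal/mol, the 3-cyanophenyl member one of 26.9 kcal/mol: a difference of 1.6 kcal/mol, and the pentafluorophenyl member lies lower.

The difference, the 3-cyanophenyl member's reaction energy less the pentafluorophenyl member's, is what a formal exchange would cost or give: the 3-cyanophenyl member's reaction forwards together with the pentafluorophenyl member's backwards.

The pentafluorophenyl member's reaction energy shifts by -3.0 kcal/mol between electronic energy and free energy; the 3-cyanophenyl member's shifts by -1.1 kcal/mol; with its sign, the difference is -0.3 kcal/mol before and +1.6 kcal/mol after the change, 1.9 kcal/mol apart.

For 98 counted pairs from 80 reactions of the class, a reaction energy shifts by 0.8 kcal/mol in the median, a difference by 0.4 kcal/mol (sizes only); eight in ten differences change by 0.6 kcal/mol at most; of 47 pairs with a lower member in electronic energy, that member is still the lower in free energy in 41, the other one in none, and the call is too close in 6; this pair is one of the pairs counted for the class.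

For one more pair from the class, the difference in electronic energy is kept as the estimate in free energy, with 0.6 kcal/mol either way covering eight cases out of ten; the lower member stays the lower in 41 of 47 pairs that can be ranked; one reaction energy alone shifts by 0.8 kcal/mol in the median, at least double the 0.4 kcal/mol of a difference; whether the harmonic treatment is right in itself, these counts do not say.

Held against that rule, this pair's difference changes by 1.9 kcal/mol, outside the rule's 0.6 kcal/mol; and a ranking is possible in free energy (the pentafluorophenyl member lower) but not in electronic energy.

How often such an estimate holds was counted on some computed cases of the class; for further cases it may hold less often.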